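In `FC(F)(F)[C:7]([CH:6]=[CH2:1])=[O:3].C1C[CH:8]=[CH:9]O1>>FC(F)(F)[C:7]1=[CH:6][CH2:1][C@@H:9]2OCC[C@@H:8]2[O:3]1`, a trifluoromethyl group sits on C7, the carbonyl carbon that carries O3 and is joined to the vinyl carbons C6 and C1. C1 is a terminal methylene. The other molecule is a five-membered ring: its ring oxygen sits on C9, and a ring methylene sits on C8.

As drawn, from left to right, this step is a hetero-Diels-Alder reaction of a heterodiene with an alkene.

Which atoms play which part? The heterodiene `[CH2:1]=[CH:6][C:7](=[O:3])C(F)(F)F` supplies the chain O3, C7, C6, C1. The alkene `[CH:8]1=[CH:9]OCC1` supplies C9 and C8.

Which bonds form? Two: C1-C9 joins the methylene end of the heterodiene to the alkene carbon that bears the ring oxygen, and O3-C8 joins the carbonyl oxygen to the other alkene carbon.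

What becomes of the double bonds? C7-O3, C1-C6 and C9-C8 each drop to a single bond, and C6-C7 rises to a double bond.

What is new in the product? `FC(F)(F)[C:7]1=[CH:6][CH2:1][C@@H:9]2OCC[C@@H:8]2[O:3]1` holds a new six-membered ring that shares two carbons, C9 and C8, with the five-membered ring. C7 now bears O3 as a ring oxygen alongside the trifluoromethyl group, and C8 bears O3 too.

What shape does the saddle point take? The reacting atoms form a ring of six atoms, and the shape is endo.

The two barriers told here count from the separated molecules; in this class two molecules meet at the saddle point; all at B3LYP-D3(BJ)/def2-SVP, geometries and harmonic frequencies too, as ideal gases at 298.15 K and 1 atm each. To reach a free energy of activation the electronic barrier is corrected for zero-point energy, for thermal enthalpy and, through minus the temperature times its change, for entropy. This step's barrier goes from 12.5 kcal/mol in electronic energy to 28.5 kcal/mol in free energy: by +16.0 kcal/mol. Two molecules become one unit at the saddle point, so free motion turns into vibration: the entropy term alone comes to +15.4 kcal/mol. 153 steps of the class are counted: their median correction is +14.6 kcal/mol, and four of five run from +13.8 kcal/mol to +15.5 kcal/mol; this step's correction lies over that range. To estimate a further step of this class, add 14.6 kcal/mol to its electronic barrier and expect to be within 0.9 kcal/mol, as for at least four in five counted steps. For this step the sum is 27.1 kcal/mol, the computed barrier 28.5 kcal/mol: a gap of 1.4 kcal/mol, outside the margin. This step's electronic barrier is better taken from ωB97M-V/def2-TZVP, which on the same geometries gives 21.1 kcal/mol.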